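How high is the barrier of the step `Br[C:4]#[N+:2][O-:8].C/[CH:9]=[CH:6]/c1cccc(C(F)(F)F)c1>>C[C@@H:9]1[O:8][N:2]=[C:4](Br)[C@H:6]1c1cccc(C(F)(F)F)c1`, and how far does the number differ from one level of theory to the next?

The bonds to be made are C4-C6 and O8-C9, and no bond breaks as drawn. C4, the carbon that carries the bromine, bonds to C6, the alkene carbon that bears the aryl ring with its trifluoromethyl group in the meta position. O8, the oxygen of the left-hand molecule, bonds to C9, the alkene carbon that bears the methyl group. In the same step C6-C9 drops to a single bond, and C4-N2, drawn as a triple bond on the left, is drawn as a double bond in the product. C4, N2, O8, C9 and C6 make up the five-membered ring of the product, with the bromine on C4.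

As drawn, from left to right, this step is a 1,3-dipolar cycloaddition of a nitrile oxide to an alkene.

At the saddle point the reacting atoms form a ring of five atoms. That saddle point and the minima on both sides were optimised at B3LYP-D3(BJ)/def2-SVP in the gas phase, and each other level is a single point on those optimised structures. How high does the saddle point stand above the separated molecules at each level, and how large is the reaction energy? For the answer, what follows is electronic energy at B3LYP-D3(BJ)/def2-SVP in the gas phase, with each barrier counted from the separated molecules, wherever nothing else is named.

The calculation finds a barrier that comes to 4.3 kcal/mol in electronic energy above the separated molecules at B3LYP-D3(BJ)/def2-SVP in the gas phase. A single point on the saddle point and the minima yields a barrier that comes to 10.8 kcal/mol in electronic energy above the separated molecules at B3LYP/6-31G(d)//B3LYP-D3(BJ)/def2-SVP in the gas phase. The remaining level brings a barrier that comes to 8.8 kcal/mol in electronic energy above the separated molecules at ωB97X-D/def2-SVP//B3LYP-D3(BJ)/def2-SVP in the gas phase.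

What lies between the two sides of the step? The optimised structures give a reaction energy that comes to -49.1 kcal/mol in electronic energy between the separate, relaxed molecules of the two sides at B3LYP-D3(BJ)/def2-SVP in the gas phase. The next single point yields a reaction energy that comes to -46.6 kcal/mol in electronic energy between the separate, relaxed molecules of the two sides at B3LYP/6-31G(d)//B3LYP-D3(BJ)/def2-SVP in the gas phase. The remaining level brings a reaction energy that comes to -55.4 kcal/mol in electronic energy between the separate, relaxed molecules of the two sides at ωB97X-D/def2-SVP//B3LYP-D3(BJ)/def2-SVP in the gas phase.

How far does each single-point barrier lie from the barrier at the level of the optimisation? For the next level in the sequence, from B3LYP-D3(BJ)/def2-SVP to B3LYP/6-31G(d)//B3LYP-D3(BJ)/def2-SVP the barrier, counted from the separated molecules, rises by 6.5 kcal/mol; both barriers are in electronic energy in the gas phase. For the remaining level, from B3LYP-D3(BJ)/def2-SVP to ωB97X-D/def2-SVP//B3LYP-D3(BJ)/def2-SVP the barrier, counted from the separated molecules, rises by 4.5 kcal/mol; both barriers are in electronic energy in the gas phase.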